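`O[CH-:1][NH+:7]=[CH2:6].C[CH2:2]C`

Read off the drawing: a hydroxyl group and a formal negative charge sit on C1, N7 next to it carries a hydrogen and a formal positive charge, C6, the other neighbour of N7, is a methylene end, and C2 is the middle carbon of propane, with two methyl groups and H2 on it: `O[CH-:1][NH+:7]=[CH2:6].C[CH2:2]C>>C[CH:2](C)[CH:1](O)[NH:7][CH3:6]`. A class here gathers steps in which the same bonds change; in this step a carbon-carbon bond forms, a carbon-hydrogen bond forms, a carbon-hydrogen bond breaks and a carbon-nitrogen double bond becomes a single bond; its fellow members are steps that start from two molecules, from a public data set, recomputed here. Membership goes by the changing bonds and by which of them share an atom, not by what else the molecules bear; the largest member has 10 non-hydrogen atoms. The molecule with the formal charges is an open chain of C1, N7 and C6, neutral overall, with the oxygen as a branch on C1. Propane is an uncharged alkane, and its reacting atoms are C2 and H2. H2 moves from C2 to C6, the end of the chain opposite C1: C2-H2 breaks and C6-H2 forms. C2 is joined to C1 in the same step, where C1-C2 forms, and C6-N7 drops to a single bond. At the saddle point the reacting atoms C1, N7, C6, H2 and C2 form a ring of five atoms. The product is an open chain with no formal charges: C6 is now a methyl group on N7, and C1 bears the hydroxyl group, N7, one hydrogen and the isopropyl group headed by C2. Electronic energies in the gas phase, barriers from the separated molecules; both levels on geometries from B3LYP-D3(BJ)/def2-SVP. This step's barrier reads 32.2 kcal/mol at B3LYP/def2-SVP and 26.7 kcal/mol at B3LYP-D3(BJ)/def2-SVP, a move by -5.5 kcal/mol. Over 78 steps of the class, computed alike, that change has a median of -5.6 kcal/mol; its middle eight tenths run from -7.5 kcal/mol to -4.2 kcal/mol: this step lies inside that span. For a next step of this class computed alike: add the class's median to the barrier at B3LYP/def2-SVP and allow for 1.9 kcal/mol: in eight of ten or more of these steps the sum lay that near the barrier at B3LYP-D3(BJ)/def2-SVP. This step's own barriers, 32.2 kcal/mol at B3LYP/def2-SVP and 26.7 kcal/mol at B3LYP-D3(BJ)/def2-SVP, differ by 5.5 kcal/mol; with the median added the sum reads 26.6 kcal/mol and misses by 0.1 kcal/mol: within the allowance. This step belongs to the 78 steps counted.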